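`COB(OC)[C@H]1C[C@H:8]2[CH:9]=[N:4][C@@H:6]1[N:2]=[N:3]2`

Let us start at the board with what is drawn. C6 carries N2 and N4, and its remaining ring neighbour is the carbon that bears the dimethoxyboryl group. C8 carries N3 and C9, and its remaining ring neighbour is a methylene carbon. That methylene links C8 to the boron-bearing carbon. N2 and N3 are joined by a double bond, and so are N4 and C9. The reactant is bicyclic, and its azo bridge spans a six-membered ring that holds one nitrogen.

We write the step out: `COB(OC)[C@H]1C[C@H:8]2[CH:9]=[N:4][C@@H:6]1[N:2]=[N:3]2>>COB(OC)[C@H]1C[CH:8]=[CH:9][N:4]=[CH:6]1.[N:3]#[N:2]`

As drawn, from left to right, this step is a retro-Diels-Alder loss of dinitrogen from the bridged adduct of an azine and an alkene or allene.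

Two bonds break, C8-N3 and N2-C6, and N2 and N3 leave as dinitrogen. C8-C9 rises to a double bond, C6-N4 rises to a double bond, N2-N3 rises to a triple bond, and N4-C9 drops to a single bond.

What would one expect from these structures alone? The forecaster reasoned that this loss of dinitrogen should be accessible on heating and should stop short of running by itself at room temperature. It expected the large driving force to pull the transition state toward the reactant side. It reasoned that two bonds would still have to stretch, and it concluded that the transition state should be central. The forecaster argued that the lone pair on N4 could feed into C6 as N2-C6 stretches. It judged that C8 would be helped less directly, since its electrons would have to flow through C9. It concluded that N2-C6 should break first and that C8-N3 would lag, in one concerted passage over a single transition state.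

Now we turn to the calculation: what follows is electronic energy at B3LYP-D3(BJ)/def2-SVP in the gas phase, with each barrier counted from the minimum at the reactant end of the path, wherever nothing else is named. The charges are IAO charges and the bond orders are of Wiberg's kind, in the IAO basis.

We take C8-N3 and N2-C6 at a point on the way up. Once 26% of the stretch of the path in which the bonds change lies behind, the electronic energy at B3LYP-D3(BJ)/def2-SVP in the gas phase has come to 8.2 kcal/mol above the minimum at the reactant end of the path; C8-N3 measures 1.84 Å (bond order 0.58), N2-C6 measures 1.79 Å (0.60).

Where does the transition state lie? 28% of the stretch of the path in which the bonds change lies before the transition state. On the position of that crest: the blind forecast that the transition state would be central does not hold: early or late is judged here by the bond orders: on average the two breaking bonds have come 39% of their way at the transition state (early under 40%, late over 60%), which makes it early; the place on the way, in per cent of the stretch, is a second measure.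

How high is the pass? The calculation gives a barrier that comes to 11.8 kcal/mol above the minimum at the reactant end of the path, in electronic energy at ωB97M-V/def2-TZVP//B3LYP-D3(BJ)/def2-SVP in the gas phase. Beside it stands a barrier that comes to 8.2 kcal/mol above the minimum at the reactant end of the path, in electronic energy at B3LYP-D3(BJ)/def2-SVP in the gas phase. The blind forecast of 28.0 kcal/mol for the barrier in electronic energy above the minimum at the reactant end of the path at B3LYP-D3(BJ)/def2-SVP in the gas phase was 19.8 kcal/mol too high.

Do C8-N3 and N2-C6 change together or one after the other? C8-N3 is half changed at 34% of the stretch of the path in which the bonds change, and N2-C6 is half changed at 36% of that stretch. At the transition state, C8-N3 and N2-C6 are about equally far along. The blind forecast that N2-C6 would change before C8-N3 along the path stays open: the calculation does not settle it. And for the shape of the path, the forecast that the path would run in one stage holds: along the path the bonds change in one stage.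

Beyond the transition state we look again at C8-N3 and N2-C6. Once 75% of the stretch of the path in which the bonds change lies behind, the electronic energy at B3LYP-D3(BJ)/def2-SVP in the gas phase has come to 11.8 kcal/mol below the minimum at the reactant end of the path; C8-N3 measures 2.32 Å (bond order 0.11), N2-C6 measures 2.26 Å (0.11).

The path goes on beyond the point at 75% of that stretch: the energy there is still 19.8 kcal/mol above the minimum at the product end of the path. We finish on a reaction energy that comes to -31.6 kcal/mol between the minima at the two ends of the path, in electronic energy at B3LYP-D3(BJ)/def2-SVP in the gas phase.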